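How high is the barrier? I turn to the drawing. `C[C@H]1C(=O)OC[C@H]1[C:6](C)=[O:1].[RuH2:3]<-1<-2(<-[P](C(C)C)(C(C)C)CC[NH:4]2CC[P]1(C(C)C)C(C)C)<-[C-]#[O+]>>C[C@H]1C(=O)OC[C@H]1[C@H:6](C)[O-:1].[RuH+:3]<-1<-2(<-[C-]#[O+])<-[NH:4](CC[P]1(C(C)C)C(C)C)CC[P]2(C(C)C)C(C)C`. As drawn, the step is a hydride transfer from ruthenium to a carbonyl carbon, which gives an ion pair. In the drawing C6-H3 forms, and Ru3-H3 breaks. Both geometries and energies stem from the neural network potential OrbMol v2. I read the acceptor first. It is an acetyl group on a five-membered lactone ring, and a methyl group sits on the neighbouring ring carbon. C6 is the acetyl carbon, and O1 is its oxygen. The lactone carbonyl takes no part in the drawn change, and both ring stereocentres stay as drawn. Then I read the metal. The ligands on Ru3 at the start include carbon monoxide and an amine pincer with two diisopropylphosphino arms. The amine nitrogen N4 is bonded to Ru3 and carries H4. Ru3 also holds a second hydride beside H3, and that one carries no label. This is a single step of the cycle, from a complex treated as formed. At the start the two drawn molecules lie together as a single complex.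

The forecaster had the drawing, the kind of step, the method and a note on the starting form, and no number. The forecaster reasoned that the two hydrides, if they sat opposite each other, weakened each other, and that strong donation from the phosphino arms left H3 very hydridic. It judged that H4 held O1 through a hydrogen bond, which kept the ketone in place and steadied the charge building on oxygen. It regarded C6 as a fairly electrophilic acetyl carbon and expected only moderate crowding around it. It reasoned that charge separation was the main cost in the gas phase, and that tight contact between the ions eased this cost. It also judged that the new carbon-hydrogen bond offset much of the penalty, and it expected a low barrier with an end only mildly uphill. It placed the saddle point somewhat late, with the hydride still clearly held by the metal.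

Now I open the calculation. OrbMol v2 aims to copy ωB97M-V/def2-TZVPD; a small network trained at this level on like steps corrected its electronic energies. The electronic energies hold no zero-point energy, and a hydrogen moves in this step. Gas-phase electronic energy is meant, counted from the first minimum. I find a climb of 9.6 kcal/mol to the saddle point. One arrangement and conformer of the partners was followed, and a lower one may exist. Counted from the start, the final form is 7.4 kcal/mol higher. I also note 2.2 kcal/mol for the reverse step. In one direction, forward or back, the barrier lies near the method's error.

I turn to the moving hydrogen. C6-H3 reads 1.60 Å in the transition structure, and at the saddle point Ru3-H3 stands at 1.79 Å. The angle Ru3-H3-C6 measures 143° in the transition state. Then I check the carbonyl. At the saddle point O1-C6 is 1.25 Å. Next comes the amine side. O1···H4 is 2.11 Å at the transition state, and at the saddle point N4-H4 measures 1.03 Å. The angle N4-H4-O1 is 149° in the transition state. At the saddle point Ru3-N4 is 2.19 Å.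

In the final drawing C6 carries the former H3, O1, a methyl group and the ring, which makes it a new stereocentre. Ru3 keeps its other hydride. At the end H4 is still on N4 and holds O1, and the two ions lie together as a pair. At the end H3 still bridges to Ru3, although the drawing gives no bond. Bond lengths at the start and the end are left out, as too few were checked.

Now I set the forecast beside the calculation. The forecast of 9.0 kcal/mol for the barrier came out 0.6 kcal/mol too low. The guess for the end minus the start, 4.0 kcal/mol, proved 3.4 kcal/mol too low. For C6-H3 in the transition structure the guess, 1.60 Å, equals what was computed. For Ru3-H3 in the transition structure the forecast was 1.86 Å, 0.07 Å too long.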